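Start with what sits at the reacting atoms in `Fc1cccc([N:1]=[N+:9]=[N-:5])c1.C[C:7]#[C:3]Br>>C[c:7]1[n:1](-c2cccc(F)c2)[n:9][n:5][c:3]1Br`: N1 carries an aryl ring, C7 a methyl group, C3 a bromine. As drawn, from left to right, this step is a 1,3-dipolar cycloaddition of an azide to an alkyne. The azide `[N-:5]=[N+:9]=[N:1]c1cccc(F)c1` is a chain of three nitrogens on that aryl ring: N1 is the end bound to the ring, N9 the middle atom with the formal plus charge, N5 the far end with the formal minus charge. The aryl ring is a six-membered carbon ring with a fluorine meta to the carbon that bears N1. In the alkyne `C[C:7]#[C:3]Br`, C7 and C3 are the triple-bonded pair, and neither bears a hydrogen. Two bonds form: N1-C7 joins the aryl-bearing nitrogen to the methyl-bearing carbon, and N5-C3 joins the far nitrogen to the bromine-bearing carbon. The product `C[c:7]1[c:3](Br)[n:5][n:9][n:1]1-c1cccc(F)c1` has a new five-membered ring of three nitrogens and two carbons, and the formal charges of the azide are gone. C7-C3, triple in the alkyne, is now a ring bond.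

In this class two molecules meet at the saddle point; its barriers here are measured from the separated molecules, at B3LYP-D3(BJ)/def2-SVP, gas phase, on that level's own geometries and harmonic frequencies. The zero-point energy is the vibrational energy left at absolute zero; the saddle point's share less the starting point's is added to the electronic barrier. For this step the calculation gives 16.2 kcal/mol in electronic energy and 16.8 kcal/mol with zero-point energy: its correction is +0.6 kcal/mol. 177 steps counted for the class: a median correction of +0.7 kcal/mol, four in five between +0.5 kcal/mol and +0.9 kcal/mol; this step's correction lies inside that range. For a further step of the class: its electronic barrier plus 0.7 kcal/mol, margin 0.2 kcal/mol: enough in at least four of five counted steps. Checked on this step itself: 16.9 kcal/mol from the rule, 16.8 kcal/mol from the calculation, a distance of 0.1 kcal/mol, inside the margin.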